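The bonds to be made and broken stand in `C[C:10]#[N+:4][CH-:8]/[C:9](C)=[C:6](/c1ccc(C#N)cc1)[CH3:2]>>C/[CH:10]=[N:4]/[CH:8]=[C:9](/C)[C:6](c1ccc(C#N)cc1)=[CH2:2]`: H2-C10 forms and H2-C2 breaks. The step drawn here, read from left to right, is a [1,6] shift of hydrogen from a methyl group, cis to the dipole on the far carbon of the vinyl group, to the nitrile carbon of a C-vinyl nitrile ylide, giving a 2-azatriene. C10, the nitrile carbon of the reactant, bears a methyl group and a triple bond to N4 and carries no hydrogen. N4 bears the formal positive charge and a single bond to C8, and C8 bears one hydrogen and the formal negative charge. C8 is joined by a single bond to C9, which carries a methyl group of its own and a double bond to C6. C6 bears a benzene ring with a cyano group para to C6, and it bears the methyl carbon C2, one of whose three hydrogens is H2. C2 and C10 stand at the two ends of a chain of six atoms, C2, C6, C9, C8, N4 and C10, and H2 passes from one end to the other. C2-C6 rises to a double bond, C9-C8 rises to a double bond and C6-C9 drops to a single bond in the product `[CH2:2]=[C:6](/[C:9](C)=[CH:8]\[N:4]=[CH:10]\C)c1ccc(C#N)cc1`. C2 is now a methylene end, C10 bears the former H2, its methyl group and a double bond to nitrogen, and both formal charges are gone. Both barriers are electronic energies in the gas phase, counted from the reactant at its lowest located minimum, on geometries from B3LYP-D3(BJ)/def2-SVP. Between M06-2X/def2-TZVP and ωB97M-V/def2-TZVP this step's barrier moves by -1.4 kcal/mol: from 15.2 kcal/mol to 13.8 kcal/mol. The moves of 166 steps computed alike in its class have the median -1.0 kcal/mol; eight of ten of those steps lie between -1.5 kcal/mol and -0.7 kcal/mol: this step lies inside that span. For a next step computed alike, put the ωB97M-V/def2-TZVP barrier at the M06-2X/def2-TZVP barrier plus the class's median, allowance 0.5 kcal/mol: the sum lay that near in eight of ten or more of the steps counted. If nothing is added, this step's barrier at M06-2X/def2-TZVP is 1.4 kcal/mol off the one at ωB97M-V/def2-TZVP; the median puts the sum at 14.2 kcal/mol, a distance of 0.4 kcal/mol: within the allowance. This step is one of the 166 steps counted.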